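`CC(=O)[CH:2]=[N+:4]=[N-:8].COC[CH:7]=[S:6]`

Look at the ring of five atoms in which the bonds change: C2, N4, N8, C7 and S6. The reaction as drawn puts them on the page: `CC(=O)[CH:2]=[N+:4]=[N-:8].COC[CH:7]=[S:6]>>COC[C@@H:7]1[N:8]=[N:4][C@@H:2](C(C)=O)[S:6]1`. As drawn, from left to right, this step is a 1,3-dipolar cycloaddition of a diazo compound to a thiocarbonyl group. Read the two sides against each other and you can name the changes. What is new? Two bonds form, C2-S6 and N8-C7. What gives way? C2-N4 drops to a single bond, and S6-C7 drops to a single bond. At the saddle point the shape is s-cis: the non-reacting carbonyl group on C2 has its oxygen on the same side of its bond to C2 as the double bond C2-N4.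

Now you want the height of the barrier, and here is the catch: one saddle point can be quoted as several numbers, all of them correct. From where do you count? With which method? In which medium? Before any number, you need a convention. Energies are given in electronic energy at ωB97M-V/def2-TZVP//B3LYP-D3(BJ)/def2-SVP in the gas phase, unless something else is named, and a barrier is counted from the separated molecules. On that convention the calculation gives the step a 7.5 kcal/mol barrier in electronic energy above the separated molecules at ωB97M-V/def2-TZVP//B3LYP-D3(BJ)/def2-SVP in the gas phase.

Take the starting point. You have two partners, and that offers two zeros: the separated molecules and the complex that they form. Take the other zero and the same saddle point stands at a 12.6 kcal/mol barrier in electronic energy above the complex of the two partners at ωB97M-V/def2-TZVP//B3LYP-D3(BJ)/def2-SVP in the gas phase. How far apart do the two zeros lie? Counted from the complex of the two partners the barrier in electronic energy at B3LYP-D3(BJ)/def2-SVP in the gas phase is 8.0 kcal/mol higher than counted from the separated molecules. The depth of the complex is no sharp number here: in a double-zeta basis close partners borrow each other's basis functions, and that lowers both the complex and the transition state by a few kcal/mol against the separated molecules.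

Now for the method. You hold the structures still and change the way the energy is worked out. What does each choice give? Keeping the structures of the saddle point and of the minima on both sides as B3LYP-D3(BJ)/def2-SVP gave them, the barrier in electronic energy above the separated molecules in the gas phase is 3.0 kcal/mol at B3LYP-D3(BJ)/def2-SVP, 6.4 kcal/mol at M06-2X/6-311+G(d,p), 8.1 kcal/mol at M06-2X/def2-TZVP, 7.6 kcal/mol at ωB97X-D/def2-SVP and 7.5 kcal/mol at ωB97M-V/def2-TZVP. Go through them one at a time, against the level that made the geometries. In the first case, going from B3LYP-D3(BJ)/def2-SVP to M06-2X/6-311+G(d,p)//B3LYP-D3(BJ)/def2-SVP, in electronic energy in the gas phase, raises the barrier, counted from the separated molecules, by 3.4 kcal/mol. In the second, going from B3LYP-D3(BJ)/def2-SVP to M06-2X/def2-TZVP//B3LYP-D3(BJ)/def2-SVP, in electronic energy in the gas phase, raises the barrier, counted from the separated molecules, by 5.1 kcal/mol. In the third, going from B3LYP-D3(BJ)/def2-SVP to ωB97X-D/def2-SVP//B3LYP-D3(BJ)/def2-SVP, in electronic energy in the gas phase, raises the barrier, counted from the separated molecules, by 4.6 kcal/mol.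

Last, the medium. What happens to the barrier when a continuum surrounds the molecules? With the first solvent, going from the gas phase to a conductor-like polarizable continuum model of acetonitrile at B3LYP-D3(BJ)/def2-SVP, in electronic energy, raises the barrier, counted from the separated molecules, by 1.2 kcal/mol, and going from the gas phase to the SMD (solvation model based on density) continuum model of acetonitrile at B3LYP-D3(BJ)/def2-SVP, in electronic energy, moves the barrier, counted from the separated molecules, by 0.7 kcal/mol, which counts as about the same. With the second, going from the gas phase to a conductor-like polarizable continuum model of toluene at B3LYP-D3(BJ)/def2-SVP, in electronic energy, moves the barrier, counted from the separated molecules, by 0.6 kcal/mol, which counts as about the same, and going from the gas phase to the SMD (solvation model based on density) continuum model of toluene at B3LYP-D3(BJ)/def2-SVP, in electronic energy, moves the barrier, counted from the separated molecules, by 0.6 kcal/mol, which counts as about the same.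

Where does the step lead? It ends with a -15.1 kcal/mol reaction energy in electronic energy between the minima at the two ends of the path at B3LYP-D3(BJ)/def2-SVP in the gas phase. The calculation also gives a -22.5 kcal/mol reaction energy in electronic energy between the minima at the two ends of the path at ωB97M-V/def2-TZVP//B3LYP-D3(BJ)/def2-SVP in the gas phase.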